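The question is what the two molecules of `N#Cc1cccc(S[C:2]([O:7][CH2:1][CH:6]=[CH2:8])=[S:5])c1>>N#Cc1cccc(S[C:2](=[O:7])[S:5][CH2:8][CH:6]=[CH2:1])c1` are, which bonds between the labelled atoms are new on the product side, and which are gone. In the reactant, `[CH2:8]=[CH:6][CH2:1][O:7][C:2](=[S:5])Sc1cccc(C#N)c1`, C2 is the central carbon: it carries S5 by a double bond, O7 by a single bond and an unlabelled sulfur by a single bond. That unlabelled sulfur is bonded to a benzene ring, and the ring bears a cyano group meta to it. O7 carries the allyl chain through C1, a methylene carbon with two hydrogens and no other group beside C6. C6 bears one hydrogen and is joined by a double bond to C8, a terminal methylene carbon. In the product, `[CH2:1]=[CH:6][CH2:8][S:5][C:2](=[O:7])Sc1cccc(C#N)c1`, C2 carries O7 by a double bond, S5 by a single bond and the same unlabelled sulfur with its cyano-substituted ring. S5 carries the allyl chain through C8, and C6 is joined by a double bond to C1, now the terminal methylene carbon. The step drawn here, read from left to right, is a [3,3] rearrangement of an O-allylic thiono compound to the S-allylic thiolo compound, drawn as one step. S5-C8 is the new bond, and it ties the sulfur of C2 to the methylene carbon C8. O7-C1 breaks, and this parts the oxygen from the chain. At the central carbon, C2-O7 rises to a double bond and S5-C2 drops to a single bond. In the chain, C1-C6 rises to a double bond and C6-C8 drops to a single bond. By reaction energy is meant the difference between the reactant and the product, each at its lowest located minimum; the energies are electronic, in the gas phase; the two levels differ in how the energy is computed, not in the structures: the geometries are those of B3LYP-D3(BJ)/def2-SVP. From M06-2X/def2-TZVP to ωB97M-V/def2-TZVP this step's reaction energy goes from -13.9 kcal/mol to -14.8 kcal/mol: a shift of -0.9 kcal/mol. Within the class, over 344 counted steps, the shift has a median of -1.4 kcal/mol, eight of ten from -1.8 kcal/mol to -1.1 kcal/mol; this step is among those counted and lies over that span. For a further step in this class, take 1.4 kcal/mol off the value at M06-2X/def2-TZVP, and the result estimates that step's reaction energy at ωB97M-V/def2-TZVP, usually to within 0.4 kcal/mol (how far that span reaches from its median); such a margin covers the move from one level to the other and says nothing of the error left at the second. On this step: -13.9 kcal/mol less 1.4 kcal/mol gives -15.3 kcal/mol; at ωB97M-V/def2-TZVP the calculation gives -14.8 kcal/mol; the difference, 0.5 kcal/mol, is outside the margin.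

How often such an estimate holds was counted on some computed cases of the class; for further cases it may hold less often.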